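How high is the barrier for this alkyne and this azide, and how long are the two new bonds at the saddle point?

Let us begin with the drawn structures: `c12c(N)ncnc2n(cn1)[C@@H]1O[C@H](C[C:4]#[CH:1])[C@H]([C@H]1O)O.C1CCCCC1[N:7]=[N+:8]=[N-:6]>>[n:8]1[n:7](C2CCCCC2)[c:4](C[C@@H]2[C@@H](O)[C@H]([C@@H](O2)n2cnc3c2ncnc3N)O)[cH:1][n:6]1`. On the left, the substrate has a purine base on a five-membered sugar ring with two hydroxyl groups. A methylene arm on that ring carries the triple bond. C1 is the terminal alkyne carbon and bears the hydrogen, and C4 is the internal alkyne carbon attached to the methylene arm. In the cyclohexyl azide, N7 bears the cyclohexyl ring, N8 is the central nitrogen and N6 is the terminal one. On the right, C1-N6 and C4-N7 are new bonds, and the product has a new five-membered ring.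

This is a cycloaddition of an azide to a terminal alkyne that gives the 1,5-triazole.

Now take the forecast, which came before any calculation. The forecaster had the structures, the bonds that change, the method and what was asked, and no number. The forecaster reasoned that the alkyl arm would hardly polarise the triple bond. It judged the azide to be an ordinary alkyl azide, with no electronic activation on either partner. The forecaster expected the main cost to be the bending of both partners away from linearity. It reasoned that this regiochemistry would put the secondary cyclohexyl carbon on N7 next to the substituted C4. It expected that contact to keep C4-N7 long. It thought the unhindered C1-N6 would be the shorter of the two. It reasoned that contact between the azide and the hydroxyl groups or the purine ring would be partly lost at the transition state, and that this would raise the barrier slightly. It expected the neighbouring groups to add a little more.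

Now the calculation. Before any energy appears, note that the scale is gas-phase electronic energy, from the complex of the two partners. Both energies and geometries are those of a neural network potential named OrbMol v2. The potential imitates ωB97M-V/def2-TZVPD. Geometries and energies both include a correction from a small network taught on similar steps at the potential's target DFT level.

The step as a whole has a -69.2 kcal/mol reaction energy, between the minima at either end. For the climb, the computation yields a barrier that comes to 25.6 kcal/mol. The blind guess of 24.0 kcal/mol for the barrier lies 1.6 kcal/mol under the calculated value. The start is one located arrangement of the partners, in one conformer, which need not be the lowest.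

Next come the bonds, where Wiberg bond orders and charges stem from GFN2-xTB. For scale, the new ring has C1-N6 at 1.35 Å at the product end and a C4-N7 distance of 1.35 Å at the product end of the path.

Turn then to the saddle point. Among the bonds of the two partners there are a C1-C4 bond order of 2.58 at the transition state, an N7-N8 bond order of 1.49 and an N8-N6 bond order of 2.05. The new bonds show a C1-N6 bond order of 0.29 and a C4-N7 bond order of 0.25.

Their distances answer your second question. The computed structure shows C1-N6 of length 2.11 Å in the transition structure. The guess of 2.05 Å for C1-N6 is 0.06 Å shorter than the calculated value. The other new bond shows C4-N7 at 2.16 Å at the saddle point. The guess of 2.25 Å for C4-N7 is 0.09 Å longer than the calculated value.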